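Student: How far does the barrier of this step depend on the level at which it is evaluated?

Tutor: Start with the structures as drawn. In the reactant `[H]/N=[C:9](/[N:6]=[N:8]/C)[CH2:5]O`, C9 is an imine carbon. It carries a nitrogen with one hydrogen through a double bond, the hydroxymethyl carbon C5, and N6. N6 is doubly bonded to N8, and N8 bears a methyl group. C5 is a methylene carbon with a hydroxyl group on it.

Now the product, `[H]/N=[C-:9]/[N+:6](=[N:8]/C)[CH2:5]O`. The hydroxymethyl group sits on N6, which is drawn with a positive formal charge, and C9 is drawn with a negative one. Reading one drawing against the other, C5-C9 breaks and C5-N6 forms. C9 and N6 are neighbours, so the hydroxymethyl group moves from one atom to the adjacent one, and the neutral reactant turns into a product with separated formal charges.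

The saddle point and the minima on both sides of it were optimised at B3LYP-D3(BJ)/def2-SVP; every other level is a single point on those geometries. Two questions are open. What does going from the geometry's own level to each of the other two levels do to the barrier? And how high is the barrier at each of them?

One convention before any energy: barriers are counted from the minimum at the reactant end of the path; unless something else is named they are given in electronic energy, in the gas phase, at B3LYP-D3(BJ)/def2-SVP.

The shifts come first, one level after the other. For the migration of C5, set against B3LYP-D3(BJ)/def2-SVP, M06-2X/def2-TZVP//B3LYP-D3(BJ)/def2-SVP raises the barrier, counted from the minimum at the reactant end of the path, by 11.3 kcal/mol, both in electronic energy in the gas phase. Turning to the remaining level, set against B3LYP-D3(BJ)/def2-SVP, ωB97M-V/def2-TZVP//B3LYP-D3(BJ)/def2-SVP raises the barrier, counted from the minimum at the reactant end of the path, by 15.6 kcal/mol, both in electronic energy in the gas phase.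

Now the barriers themselves, in the same order of levels: with the saddle point and the minima on both sides kept as optimised at B3LYP-D3(BJ)/def2-SVP, the barrier in electronic energy above the minimum at the reactant end of the path in the gas phase comes to 65.1 kcal/mol at B3LYP-D3(BJ)/def2-SVP, 76.4 kcal/mol at M06-2X/def2-TZVP and 80.7 kcal/mol at ωB97M-V/def2-TZVP.

How does the product with its separated charges lie relative to the reactant? At the geometry's own level the calculation finds a reaction energy in electronic energy between the minima at the two ends of the path at B3LYP-D3(BJ)/def2-SVP in the gas phase that comes to 41.6 kcal/mol. The next level has a reaction energy in electronic energy between the minima at the two ends of the path at M06-2X/def2-TZVP//B3LYP-D3(BJ)/def2-SVP in the gas phase that comes to 48.1 kcal/mol. For the third level the result is a reaction energy in electronic energy between the minima at the two ends of the path at ωB97M-V/def2-TZVP//B3LYP-D3(BJ)/def2-SVP in the gas phase that comes to 49.6 kcal/mol.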